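Acetyl(methyl)amino member: `CC(=O)N(C)[C:4]1=[CH:9][C:2](=[O:10])[C:5](=[O:8])[O:7]1>>CC(=O)N(C)[C:4]([CH:9]=[C:2]=[O:10])=[O:7].[C-:5]#[O+:8]`

Formyl member: `O=C[C:4]1=[CH:9][C:2](=O)[C:5](=[O:8])[O:7]1>>O=C[C:4]([CH:9]=[C:2]=O)=[O:7].[C-:5]#[O+:8]`

As drawn, from left to right, either reaction is a loss of carbon monoxide from a furan-2,3-dione to an alpha-oxoketene.

The single change between the two structures is the group on C4: the acetyl(methyl)amino member has a nitrogen there that carries a methyl and an acetyl group, and the formyl member has a formyl group, bonded through its carbon. Everything else in the two reactants is the same. Each is a five-membered ring of four carbons and one oxygen. Going round from the ring oxygen O7, the ring runs to C4, then C9, which holds the one ring hydrogen, then C2 with its ketone oxygen, then C5 with its carbonyl oxygen O8, and back to O7. In both reactions, two bonds break, O7-C5 and C5-C2, and none forms. C5 leaves with O8 as carbon monoxide. The ring is now open: O7-C4 rises to a double bond, C9-C4 drops to a single bond, C2-C9 rises to a double bond, and C5-O8 rises to a triple bond. C4 keeps all its neighbours and stands next to O7, one end of the breaking O7-C5 bond. The varied group therefore sits next to a reacting atom and stays on C4 in the product. The products are the alpha-oxoketene, with its ketene unit at C9 and C2, and carbon monoxide.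

Which barrier is the lower is said only for gaps over 1.0 kcal/mol; the zero of both barriers is the reactant at its lowest located minimum; electronic energy and the gas phase apply to every barrier here; both levels use one set of geometries, optimised at B3LYP-D3(BJ)/def2-SVP.

The acetyl(methyl)amino member comes to a barrier of 24.1 kcal/mol at M06-2X/def2-TZVP, the formyl member to one of 25.0 kcal/mol; the gap, 0.9 kcal/mol, is too close to call.

The acetyl(methyl)amino member's barrier stands at 22.9 kcal/mol and the formyl member's at 24.4 kcal/mol at ωB97M-V/def2-TZVP: the acetyl(methyl)amino member has the lower barrier, by 1.5 kcal/mol.

Set against M06-2X/def2-TZVP, ωB97M-V/def2-TZVP moves the acetyl(methyl)amino member's barrier by -1.2 kcal/mol and the formyl member's by -0.6 kcal/mol; the gap, the formyl member's barrier less the acetyl(methyl)amino member's, goes from +0.9 kcal/mol to +1.5 kcal/mol: a move of 0.6 kcal/mol.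

For the 345 pairs counted in this class, which 238 reactions make up, the sizes of the moves have these medians: 1.2 kcal/mol for a barrier, 0.2 kcal/mol for a gap; for eight of ten gaps the move is 0.6 kcal/mol or less; the order that is called at M06-2X/def2-TZVP, in 196 pairs, stands at ωB97M-V/def2-TZVP in 186, is turned round in none and is too close to call in 10; this pair is among those counted.

Where a further pair of the class comes in, the gap at ωB97M-V/def2-TZVP is usually found within 0.6 kcal/mol of the gap at M06-2X/def2-TZVP; a single barrier is another matter: its median move, 1.2 kcal/mol, is at least twice the gap's, 0.2 kcal/mol; what is counted is what the change of level does to a pair's gap, not the error of either level.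

With 0.6 kcal/mol, the move of this pair's gap lies within the allowance of 0.6 kcal/mol; the order of the two is too close to call at M06-2X/def2-TZVP and called at ωB97M-V/def2-TZVP, with the acetyl(methyl)amino member the lower.

How often such an estimate holds was counted on some computed cases of the class; for further cases it may hold less often.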